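`CC(=O)[N-:3][N+:8](C)=[CH2:7].CO[CH:4]=[CH2:6]`

Note to self, reading the drawing for what sits at the reacting atoms: an acetyl group on N3, a methyl group on N8 and a methoxy group on C4, in `CC(=O)[N-:3][N+:8](C)=[CH2:7].CO[CH:4]=[CH2:6]>>CO[C@@H:4]1[CH2:7][N:8](C)[N:3](C(C)=O)[CH2:6]1`. The step drawn here, read from left to right, is a 1,3-dipolar cycloaddition of an azomethine imine to an alkene. The left-hand molecule has a chain of three reacting atoms: N3, N8 and C7. N3 carries the formal negative charge, N8 carries the formal positive charge, and N8 is double-bonded to C7, a methylene end. The partner is methyl vinyl ether, whose double bond joins C4, which also bears one hydrogen, to C6, a second methylene end. Two bonds form: C7-C4 and N3-C6. C7-N8 drops to a single bond, and C4-C6 drops to a single bond. The product `CO[C@@H:4]1[CH2:7][N:8](C)[N:3](C(C)=O)[CH2:6]1` is a neutral five-membered ring holding N3, N8, C7, C4 and C6, with the two nitrogens adjacent and C4 flanked by C6 and C7. C4 is a stereocentre there, drawn with one configuration. All barriers rest on electronic energies from B3LYP-D3(BJ)/def2-SVP; no structure was relaxed in a solvent model: each such model acts on the gas-phase geometries as they are; each barrier stands above the separated molecules. For this step the calculation gives a barrier of 13.4 kcal/mol in a conductor-like polarizable continuum model of acetonitrile and of 12.8 kcal/mol in the SMD (solvation model based on density) continuum model of acetonitrile: the change of model shifts the barrier by -0.6 kcal/mol. In the class as counted, 247 steps, the median shift of the barrier is -0.7 kcal/mol; eight of ten lie between -1.2 kcal/mol and -0.4 kcal/mol; this step, itself counted, lies within that span. When a further step of the class is taken up, the barrier in the SMD model of acetonitrile is estimated as the one in the conductor-like model of acetonitrile less 0.7 kcal/mol; the margin on that is 0.5 kcal/mol (so far does the span reach from its median); the margin speaks of the shift alone and leaves open whether either model is right; at 0.5 kcal/mol the margin is over half of the median's 0.7 kcal/mol: the rule says which way the barrier shifts rather than how far. This step's barrier by the rule is 13.4 kcal/mol less 0.7 kcal/mol, which is 12.7 kcal/mol; the calculation in the SMD model of acetonitrile gives 12.8 kcal/mol; the gap, 0.1 kcal/mol, lies inside the margin; had nothing been taken off, 0.6 kcal/mol would lie between the two.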